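Two bonds have to break in `C[C:1]1=[C:6](c2cccc(F)c2)[CH2:5][C:7](=[O:4])[CH2:2]1>>C[C:1]([C:6](c1cccc(F)c1)=[CH2:5])=[CH2:2].[C-:7]#[O+:4]`, C5-C7 and C2-C7, and no bond has to be made between atoms that start apart.

Walk round the starting material, `C[C:1]1=[C:6](c2cccc(F)c2)[CH2:5][C:7](=[O:4])[CH2:2]1`, a ketone with five atoms in its ring. The carbonyl carbon C7 carries the oxygen O4 and is bonded to two methylene carbons, C5 and C2. C5 is joined to C6 and C2 is joined to C1, and the ring double bond lies between C1 and C6. C1 carries a methyl group. C6 carries a phenyl ring with fluorine in the meta position.

So the carbonyl carbon is tied into the ring by two single bonds, and those are the two that must go. Cut both and C7 leaves with O4 as carbon monoxide, `[C-]#[O+]`. The ring is gone, and what stays behind is an open chain of four carbons: C2, C1, C6, C5.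

Now do the bookkeeping on that chain. C5-C6 rises to a double bond. C1-C2 rises to a double bond. C6-C1 drops to a single bond. C7-O4 rises to a triple bond. The result is the diene `C=C(C)C(=C)c1cccc(F)c1`, with a methylene group at each end of the chain. One molecule has become two.

That is all the structures tell me, and the next question for a chemist is plain: how high is the barrier to this loss of carbon monoxide?

No structure was relaxed in a solvent: each number there rests on single points at the gas-phase geometries and is set against the gas phase; energies are electronic, at B3LYP-D3(BJ)/def2-SVP, the barrier counted from the minimum at the reactant end of the path; 0.5 kcal/mol or less counts as about the same. The calculation finds a barrier of 56.1 kcal/mol in the gas phase for this step. Both bonds that break end at C7, the carbonyl carbon. In acetonitrile the conductor-like model raises the barrier by 2.5 kcal/mol and SMD raises it by 4.5 kcal/mol. The methyl group stays on C1 and the fluorophenyl group stays on C6. In toluene the conductor-like model raises the barrier by 1.3 kcal/mol and SMD raises it by 3.6 kcal/mol. Acetonitrile leaves the barrier 1.2 kcal/mol above where toluene leaves it, both in the conductor-like model. By charge is meant the IAO charge. The labelled atoms are the ring atoms C1, C2, C5, C6 and C7 and the carbonyl oxygen O4, and at them C5-C7 and C2-C7 break, C5-C6 and C1-C2 rise to double bonds, C6-C1 drops to a single bond and C7-O4 rises to a triple bond. The labelled atoms bear 0.41 e less charge, whatever its sign, at the transition state than at the reactant end of the path. Of every 100 steps computed alike whose labelled atoms bear over 0.10 e less charge, signs aside, at the transition state, acetonitrile in the conductor-like model lowers the barrier in 31, leaves it about the same in 37 and raises it in 32: this step is one of the 32 with the higher barrier; in SMD acetonitrile raises this step's barrier.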